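Exam question: for the step below, how high is the barrier at each level of theory applied to its stationary structures, and how far does the number differ from level to level?

The bonds to be made in `C[N:2]=[N+:6]=[N-:8].C[C:7]#[C:5]c1ccc(C#N)cc1>>C[n:2]1[n:6][n:8][c:5](-c2ccc(C#N)cc2)[c:7]1C` are N2-C7 and N8-C5, and no bond breaks as drawn. N2 is the nitrogen that carries a methyl group in `C[N:2]=[N+:6]=[N-:8]`, N6 is the central nitrogen with the formal positive charge, and N8 is the terminal nitrogen with the formal negative charge. In `C[C:7]#[C:5]c1ccc(C#N)cc1`, C7 carries a methyl group, and C5 carries the benzene ring with the cyano group at its para position. Read from the labels, the methyl-bearing N2 joins the methyl-bearing C7, so in `C[c:7]1[c:5](-c2ccc(C#N)cc2)[n:8][n:6][n:2]1C` the two methyl groups stand on neighbouring ring atoms. C7-C5 is a triple bond in the reactant and a ring bond in the product; N2-N6 and N6-N8, both drawn double in the reactant, are ring bonds there as well.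

The step drawn here, read from left to right, is a 1,3-dipolar cycloaddition of an azide to an alkyne.

At the saddle point, the reacting atoms N2, N6, N8, C5 and C7 form a ring of five atoms. The saddle point and the minima on both sides were optimised at B3LYP-D3(BJ)/def2-SVP; M06-2X/def2-TZVP and ωB97X-D/6-311+G(d,p) are single points on those structures.

Three questions are then open. What barrier does the level of the optimisation give? What does each single point give for that saddle point? And what reaction energy stands beside each barrier?

The level is B3LYP-D3(BJ)/def2-SVP in the gas phase, the energies are given in electronic energy and a barrier is counted from the complex of the two partners, unless something else is named. The optimised saddle point presents a barrier of 22.3 kcal/mol at B3LYP-D3(BJ)/def2-SVP in the gas phase, in electronic energy, above the complex of the two partners. The step carries a -67.3 kcal/mol reaction energy at B3LYP-D3(BJ)/def2-SVP in the gas phase, in electronic energy, between the minima at the two ends of the path.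

Turning to the first single point, the calculation finds a barrier of 28.1 kcal/mol at M06-2X/def2-TZVP//B3LYP-D3(BJ)/def2-SVP in the gas phase, in electronic energy, above the complex of the two partners. The step comes out with a -66.8 kcal/mol reaction energy at M06-2X/def2-TZVP//B3LYP-D3(BJ)/def2-SVP in the gas phase, in electronic energy, between the minima at the two ends of the path. Set against B3LYP-D3(BJ)/def2-SVP, M06-2X/def2-TZVP//B3LYP-D3(BJ)/def2-SVP raises the barrier, counted from the complex of the two partners, by 5.8 kcal/mol; both barriers are in electronic energy in the gas phase.

The second single point yields a barrier of 26.6 kcal/mol at ωB97X-D/6-311+G(d,p)//B3LYP-D3(BJ)/def2-SVP in the gas phase, in electronic energy, above the complex of the two partners. The reaction is assigned a -70.1 kcal/mol reaction energy at ωB97X-D/6-311+G(d,p)//B3LYP-D3(BJ)/def2-SVP in the gas phase, in electronic energy, between the minima at the two ends of the path. Set against B3LYP-D3(BJ)/def2-SVP, ωB97X-D/6-311+G(d,p)//B3LYP-D3(BJ)/def2-SVP raises the barrier, counted from the complex of the two partners, by 4.3 kcal/mol; both barriers are in electronic energy in the gas phase.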